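I start with what sits on the reacting atoms. `CO/[CH:7]=[CH:5]/CCC/[CH:1]=[CH:3]/[C:8](Cl)=[CH2:9]>>CO[C@@H:7]1[CH2:9][C:8](Cl)=[CH:3][C@@H:1]2CCC[C@H:5]21` A methoxy group sits on C7, and a double bond joins C7 to C5. Three methylene groups tie C5 to C1. A second double bond joins C1 to C3, and C3 is bonded to C8. C8 carries a chlorine and a double bond to the terminal methylene C9. The step drawn here, read from left to right, is an intramolecular Diels-Alder reaction. Two bonds form in the same step: C9-C7 and C1-C5. C8-C3 rises to a double bond. C9-C8, C3-C1 and C7-C5 each drop to a single bond. The product as drawn has a six-membered ring fused to a five-membered ring. At the saddle point the ring fusion is trans.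

I take the geometries from B3LYP-D3(BJ)/def2-SVP. The saddle point and the minima on both sides are optimised there, and every other level is a single point on those structures. How high is the barrier? How far does that number differ from level to level? And what happens to the reaction energy?

The level is B3LYP-D3(BJ)/def2-SVP in the gas phase, the energies are given in electronic energy and a barrier is counted from the reactant at its lowest located minimum, unless something else is named. For the climb, the calculation gives a barrier of 28.8 kcal/mol in electronic energy above the reactant at its lowest located minimum at B3LYP-D3(BJ)/def2-SVP in the gas phase. The whole step comes out with a reaction energy that comes to -29.5 kcal/mol in electronic energy between the reactant and the product, each at its lowest located minimum at B3LYP-D3(BJ)/def2-SVP in the gas phase.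

Now I hold the structures and change the level. I begin with B3LYP/6-31G(d). I get a barrier of 36.5 kcal/mol in electronic energy above the reactant at its lowest located minimum at B3LYP/6-31G(d)//B3LYP-D3(BJ)/def2-SVP in the gas phase. For the whole step I note a reaction energy that comes to -25.5 kcal/mol in electronic energy between the reactant and the product, each at its lowest located minimum at B3LYP/6-31G(d)//B3LYP-D3(BJ)/def2-SVP in the gas phase. Against the reference, with B3LYP-D3(BJ)/def2-SVP as the reference, B3LYP/6-31G(d)//B3LYP-D3(BJ)/def2-SVP gives a barrier, counted from the reactant at its lowest located minimum, that is 7.7 kcal/mol higher, in electronic energy in the gas phase.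

Next I take B3LYP/def2-SVP, which keeps the basis set of the geometry's level. Here I find a barrier of 36.6 kcal/mol in electronic energy above the reactant at its lowest located minimum at B3LYP/def2-SVP//B3LYP-D3(BJ)/def2-SVP in the gas phase. The step as a whole carries a reaction energy that comes to -24.5 kcal/mol in electronic energy between the reactant and the product, each at its lowest located minimum at B3LYP/def2-SVP//B3LYP-D3(BJ)/def2-SVP in the gas phase. I write down the shift: with B3LYP-D3(BJ)/def2-SVP as the reference, B3LYP/def2-SVP//B3LYP-D3(BJ)/def2-SVP gives a barrier, counted from the reactant at its lowest located minimum, that is 7.8 kcal/mol higher, in electronic energy in the gas phase.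

Then B3LYP-D3(BJ)/def2-TZVP, which changes only the basis set. The saddle point now lies at a barrier of 32.1 kcal/mol in electronic energy above the reactant at its lowest located minimum at B3LYP-D3(BJ)/def2-TZVP//B3LYP-D3(BJ)/def2-SVP in the gas phase. The product end has a reaction energy that comes to -24.2 kcal/mol in electronic energy between the reactant and the product, each at its lowest located minimum at B3LYP-D3(BJ)/def2-TZVP//B3LYP-D3(BJ)/def2-SVP in the gas phase. Once more I set it beside the reference: with B3LYP-D3(BJ)/def2-SVP as the reference, B3LYP-D3(BJ)/def2-TZVP//B3LYP-D3(BJ)/def2-SVP gives a barrier, counted from the reactant at its lowest located minimum, that is 3.3 kcal/mol higher, in electronic energy in the gas phase.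

Two levels remain. I go to M06-2X/6-311+G(d,p). The climb is a barrier of 32.7 kcal/mol in electronic energy above the reactant at its lowest located minimum at M06-2X/6-311+G(d,p)//B3LYP-D3(BJ)/def2-SVP in the gas phase. Beside it stands a reaction energy that comes to -32.4 kcal/mol in electronic energy between the reactant and the product, each at its lowest located minimum at M06-2X/6-311+G(d,p)//B3LYP-D3(BJ)/def2-SVP in the gas phase. The shift comes next: with B3LYP-D3(BJ)/def2-SVP as the reference, M06-2X/6-311+G(d,p)//B3LYP-D3(BJ)/def2-SVP gives a barrier, counted from the reactant at its lowest located minimum, that is 3.9 kcal/mol higher, in electronic energy in the gas phase.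

I finish with ωB97X-D/def2-SVP, on the basis set of the geometry's level. It has a barrier of 32.4 kcal/mol in electronic energy above the reactant at its lowest located minimum at ωB97X-D/def2-SVP//B3LYP-D3(BJ)/def2-SVP in the gas phase. For the whole step I get a reaction energy that comes to -37.7 kcal/mol in electronic energy between the reactant and the product, each at its lowest located minimum at ωB97X-D/def2-SVP//B3LYP-D3(BJ)/def2-SVP in the gas phase. The last shift is this: with B3LYP-D3(BJ)/def2-SVP as the reference, ωB97X-D/def2-SVP//B3LYP-D3(BJ)/def2-SVP gives a barrier, counted from the reactant at its lowest located minimum, that is 3.6 kcal/mol higher, in electronic energy in the gas phase.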